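Read the structures as drawn: `C/[N+:3]([CH2-:7])=[CH:6]/[C:5](C)=[O:8].CC[C:1]#[CH:4]>>CC[C:1]1=[CH:4][CH2:7][N:3](C)[C@@H:6]1[C:5](C)=[O:8]`. C6 carries a hydrogen and an acetyl group, whose carbonyl is C5 and O8, and it is bonded to N3, which carries a methyl group. C7 is a methylene end with a formal negative charge, also bonded to N3. In the other molecule, C1 carries an ethyl group and C4 a hydrogen. Partner A is `[CH2-:7]/[N+:3](C)=[CH:6]\[C:5](C)=[O:8]`, which bears N3, C5, C6, C7 and O8, and partner B is `[CH:4]#[C:1]CC`, which bears C1 and C4. As drawn, from left to right, this step is a 1,3-dipolar cycloaddition of an azomethine ylide to an alkyne.

Which bonds have to form, and which atoms meet? Two bonds form, C6-C1 and C7-C4: the carbon with the acetyl group joins the alkyne carbon with the ethyl group, and the methylene end joins the alkyne carbon with the hydrogen. The product is drawn with a five-membered ring that holds the nitrogen. No bond is drawn as breaking. C1-C4 is drawn triple in partner B and double in the product, and N3-C6 is drawn double in partner A and single in the product.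

How far apart are the reacting atoms at the saddle point? The optimised structure has lengths of 2.59 Å for C6-C1 and 2.24 Å for C7-C4 at the transition state. The path closes with a C6-C1 distance of 1.53 Å at the product end of the path and a C7-C4 distance of 1.50 Å.

How far has each new bond come in electronic terms? By bond order is meant the Wiberg bond order in the IAO basis, by charge the IAO charge. The transition state carries C6-C1 with a bond order of 0.18 at the transition state and C7-C4 with a bond order of 0.31. As a share of the whole way, C6-C1 stands at 18% of its change in bond order, and C7-C4 stands at 30% of its change in bond order.

Where between the two ends does this structure lie? The two forming bonds have made 24% of their change in bond order on average, and the saddle point is early. The path has a single stage.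

What do the neighbouring bonds look like at that point, in the alkyne and in the acetyl group? The same structure has C1-C4 with a bond order of 2.57 at the transition state, C6-C5 with a bond order of 1.18 and C5-O8 with a bond order of 1.67.

Which partner gives electrons to the other? In the calculation, partner A has given up 0.06 e of charge at the transition state, and partner B has taken up 0.06 e of charge at the transition state.

How high is the barrier? Barriers are counted from the complex of the two partners; unless something else is named they are given in electronic energy, in the gas phase, at B3LYP-D3(BJ)/def2-SVP. For this step the calculation gives an 11.3 kcal/mol barrier above the complex of the two partners, in electronic energy at B3LYP-D3(BJ)/def2-SVP in the gas phase. Beside it stands a 3.6 kcal/mol barrier above the separated molecules, in electronic energy at B3LYP-D3(BJ)/def2-SVP in the gas phase. One caution: in a basis of this size each partner borrows the other's basis functions once the two are close, which lowers the complex and the transition state by a few kcal/mol against the separated molecules (basis-set superposition).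

What does it cost to bend each partner into its shape at the saddle point? The electronic distortion energy of partner A at B3LYP-D3(BJ)/def2-SVP in the gas phase, 8.9 kcal/mol, and that of partner B, 8.8 kcal/mol, are about the same. Set against that cost stands an electronic interaction energy of -14.1 kcal/mol between the two distorted partners at the transition state at B3LYP-D3(BJ)/def2-SVP in the gas phase.

Where does the step end, once the ring has closed? The path finishes with a reaction energy of -56.5 kcal/mol between the minima at the two ends of the path, in electronic energy at B3LYP-D3(BJ)/def2-SVP in the gas phase.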